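`[CH:4]#[N+:5][S-:7].CC[C:8](C=O)=[CH2:6]>>CC[C@@:8]1(C=O)[CH:4]=[N:5][S:7][CH2:6]1`

`FC(F)[C:4]#[N+:5][S-:7].CC[C:8](C=O)=[CH2:6]>>CC[C@:8]1(C=O)[C:4](C(F)F)=[N:5][S:7][CH2:6]1`

Taken from left to right as drawn, the one reaction is a 1,3-dipolar cycloaddition of a nitrile sulfide to an alkene and so is the other.

The single change between the two structures is the group on C4: a hydrogen atom in the hydrogen member, a difluoromethyl group in the difluoromethyl member. On the left-hand side of each reaction stand two molecules. One is the nitrile sulfide, with C4 triple-bonded to N5 and N5 joined to S7; N5 carries a positive formal charge and S7 a negative one. The other is an alkene, in which C8 bears an ethyl group and an aldehyde group and is double-bonded to the methylene carbon C6. The right-hand side of each reaction is a single molecule with a five-membered ring made up of C4, N5, S7, C6 and C8. Two bonds are new there: C4-C8 and S7-C6. C4-N5 is drawn as a double bond on that side, C8-C6 drops to a single bond, and the formal charges on N5 and S7 are gone. The changed group sits directly on C4, an atom whose bonds change, on both sides: at the carbon end of the triple bond on the left, and on the ring carbon double-bonded to N5 on the right.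

The structures of reactants and products were optimised once, at B3LYP-D3(BJ)/def2-SVP, and both levels use them; neither the kind of energy nor the medium changes: each number is an electronic reaction energy in the gas phase; right-hand side less left-hand side, taken between the separate, relaxed molecules of the two sides: that is either member's reaction energy; lower means further towards the negative; at 1.0 kcal/mol or less apart, two reaction energies are too close to call.

The reaction energies at B3LYP-D3(BJ)/def2-SVP are -40.4 kcal/mol (the hydrogen member) and -48.4 kcal/mol (the difluoromethyl member); the difference comes to 8.0 kcal/mol, and the lower value belongs to the difluoromethyl member.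

The hydrogen member has a reaction energy of -37.8 kcal/mol at B3LYP-D3(BJ)/def2-TZVP, the difluoromethyl member one of -43.2 kcal/mol; the difference comes to 5.4 kcal/mol, and the lower value belongs to the difluoromethyl member.

On paper, the difluoromethyl member's reaction forwards and the hydrogen member's backwards add up to an exchange, whose energy is the difluoromethyl member's reaction energy less the hydrogen member's.

The shifts from B3LYP-D3(BJ)/def2-SVP to B3LYP-D3(BJ)/def2-TZVP are +2.6 kcal/mol (the hydrogen member) and +5.2 kcal/mol (the difluoromethyl member); that takes the difference from -8.0 kcal/mol to -5.4 kcal/mol: a change of 2.6 kcal/mol.

For 1,131 pairs from 621 reactions of the class, the median shift of a reaction energy is 3.6 kcal/mol in size, the median change of a difference 0.5 kcal/mol; eight in ten differences change by 1.1 kcal/mol or less; ranking is possible at B3LYP-D3(BJ)/def2-SVP for 879 pairs: at B3LYP-D3(BJ)/def2-TZVP the ranking comes out the same in 820, opposite in none, too close to call in 59; this pair is part of that count.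

On a further pair from this class, take the difference as it stands at B3LYP-D3(BJ)/def2-SVP and use that value at B3LYP-D3(BJ)/def2-TZVP: eight pairs out of ten stay within 1.1 kcal/mol; of the 879 ranked pairs the ranking survives in 820; single reaction energies are shifted at least twice as much, 3.6 kcal/mol against 0.5 kcal/mol in the median; the counts compare one setting with the other and give no verdict on either level.

The rule, applied to this pair, misses by 2.6 kcal/mol, outside the 1.1 kcal/mol allowed; the ranking is the same both times: the difluoromethyl member lies lower at B3LYP-D3(BJ)/def2-SVP and at B3LYP-D3(BJ)/def2-TZVP.

How often such an estimate holds was counted on some computed cases of the class; for further cases it may hold less often.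

B3LYP-D3(BJ)/def2-TZVP puts the reaction energies too high: on the same geometries ωB97M-V/def2-TZVP gives -47.9 kcal/mol for the hydrogen member and -55.7 kcal/mol for the difluoromethyl member.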